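The forecaster saw the drawn structures, the bonds that change, and the method to be used; it saw no computed energy, no computed length and no geometry. The starting material is `O=[C:5](O)[CH2:3][C:6](=[O:9])CO`, a keto acid whose methylene carbon C3 sits between the carboxyl carbon C5 and the ketone carbon C6. The product is `[CH2:3]=[C:6](CO)[O:9][C:5](=O)O`, in which C5 hangs on the former ketone oxygen O9. With labels the step reads `O=[C:5](O)[CH2:3][C:6](CO)=[O:9]>>O=[C:5](O)[O:9][C:6](CO)=[CH2:3]`. C3-C5 breaks and C5-O9 forms. In the drawings C3-C6 rises to a double bond, and C6-O9 drops to a single bond. The carboxyl group moves from carbon to oxygen, and the hydroxymethyl group on C6 stays as it is.

The forecaster pictured C3, C6, O9 and C5 closing a four-membered ring at the saddle point. It reasoned that a shift through so small a ring would be costly and that the orbitals of the sigma framework would not help it. The forecaster thought that the carboxyl carbon could take up some electron density from O9 as the new bond forms. On balance it expected a barrier above what ordinary pericyclic reactions need. The forecaster judged that the product should lie above the starting keto acid in energy. From that it inferred that the transition state should look like the product and so be late. The breaking bond was expected to be stretched a good deal, and the forming bond was expected to be the shorter of the two distances.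

Now to the geometry of the saddle point. The reacting atoms do form a ring of four atoms there, and the optimised structure has a single imaginary frequency of 792i cm-1. The bond that has to go starts as C3-C5 measuring 1.51 Å at the reactant end of the path. At the top of the path the calculation finds C3-C5 measuring 2.02 Å at the transition state. On this distance, the forecast of 2.05 Å for C3-C5 came out 0.03 Å too long, which counts as a hit. The new bond to oxygen comes next. The saddle point shows C5-O9 measuring 1.67 Å, and the finished carbonate has C5-O9 measuring 1.34 Å at the product end of the path. The blind forecast of 1.88 Å for C5-O9 at the transition state came out 0.21 Å too long.

Lengths alone do not tell how much bonding has been traded, and for that a bond-order count is needed. For what follows, bond orders are Wiberg bond orders in the IAO basis and charges are IAO charges, at B3LYP-D3(BJ)/def2-SVP. The two bonds of the migration appear as C3-C5 with a bond order of 0.42 at the transition state and C5-O9 with a bond order of 0.55. The two bonds of the backbone appear as C3-C6 with a bond order of 1.30 and C6-O9 with a bond order of 1.40. Counted as progress, C3-C5 stands at 57% of its change in bond order, and C5-O9 stands at 53% of its change in bond order. In the computed picture C3-C5 and C5-O9 are about equally far along at the transition state, with a synchronicity of 0.97 at the transition state. Along the whole way the path has a single stage. Where on the path does the saddle point stand? The blind forecast that the transition state would be late does not hold: the saddle point is central.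

What remains is the price of the shift. As a convention, energies are given in electronic energy at ωB97M-V/def2-TZVP//B3LYP-D3(BJ)/def2-SVP in the gas phase, unless something else is named, and a barrier is counted from the minimum at the reactant end of the path. The two ends of the path are separated by a reaction energy in electronic energy between the minima at the two ends of the path at ωB97M-V/def2-TZVP//B3LYP-D3(BJ)/def2-SVP in the gas phase that comes to 10.2 kcal/mol. For the climb to the four-membered saddle point the calculation gives a barrier of 64.8 kcal/mol in electronic energy above the minimum at the reactant end of the path at ωB97M-V/def2-TZVP//B3LYP-D3(BJ)/def2-SVP in the gas phase. Set against this number, the blind forecast of 48.0 kcal/mol for the barrier in electronic energy above the minimum at the reactant end of the path at ωB97M-V/def2-TZVP//B3LYP-D3(BJ)/def2-SVP in the gas phase came out 16.8 kcal/mol too low.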